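We start with the bonds in `C[C@:9]1([N+](=O)[O-])[CH:4]=[CH:5][O:7]1>>C/[C:9]([N+](=O)[O-])=[CH:4]/[CH:5]=[O:7]`: O7-C9 breaks, O7-C5 rises to a double bond, C4-C9 rises to a double bond, and C5-C4 drops to a single bond. The step drawn here, read from left to right, is a four-electron ring opening of a 2H-oxete.

Let us look at what sits on those atoms. C9 carries a methyl group and a nitro group besides O7 and C4, while C4 and C5 each carry one hydrogen. The reactant is a four-membered ring of one oxygen and three carbons, and the product is an open chain with a carbon-oxygen double bond at one end. Of the four changes on the board, one is a break and the other three are changes of order.

So we have some questions to put. How far has O7-C9 opened at the saddle point? Have the three other bonds moved along with it, or does one of them hang back? Does O7 take on charge as it parts from C9, and what does C9 do meanwhile?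

Take O7-C9. The optimised structure has O7-C9 at 1.45 Å at the reactant end of the path and O7-C9 at 1.98 Å at the transition state. Now we turn to the bond orders. For these and for the charges, bond orders are Wiberg bond orders in the IAO basis and charges are IAO charges, at B3LYP-D3(BJ)/def2-SVP. The saddle point has a bond order of 0.49 for O7-C9 at the transition state, and O7-C9 stands at 52% of its change in bond order. Around the ring we find a bond order of 1.40 for O7-C5, a bond order of 1.27 for C4-C9 and a bond order of 1.47 for C5-C4. Where does that put the saddle point between the two ends? This is a central transition state, and the path has a single stage.

Now the charge question. O7 carries -0.36 e on O7 at the reactant end of the path and -0.40 e on O7 at the transition state. Over at C9 we have 0.30 e on C9 at the reactant end of the path and 0.27 e on C9 at the transition state.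

We can turn to the height of the saddle point. The level is ωB97M-V/def2-TZVP//B3LYP-D3(BJ)/def2-SVP in the gas phase and the energies are given in electronic energy, unless something else is named; a barrier is counted from the minimum at the reactant end of the path. The calculation gives a barrier in electronic energy above the minimum at the reactant end of the path at ωB97M-V/def2-TZVP//B3LYP-D3(BJ)/def2-SVP in the gas phase that comes to 29.8 kcal/mol. Does a surrounding medium change that height? Going from the gas phase to the SMD (solvation model based on density) continuum model of acetonitrile at B3LYP-D3(BJ)/def2-SVP, in electronic energy, lowers the barrier, counted from the reactant at its lowest located minimum, by 1.4 kcal/mol. Going from the gas phase to the SMD (solvation model based on density) continuum model of toluene at B3LYP-D3(BJ)/def2-SVP, in electronic energy, moves the barrier, counted from the reactant at its lowest located minimum, by 0.7 kcal/mol, which counts as about the same.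

Where does the step end? The computed path has a -18.0 kcal/mol reaction energy in electronic energy between the minima at the two ends of the path at ωB97M-V/def2-TZVP//B3LYP-D3(BJ)/def2-SVP in the gas phase.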